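Look first at what sits on and next to the reacting atoms. In the diene `C[C:9]1=[CH:1]C[CH:5]=[CH:7]1` the two ends are C1 and C5, both members of a five-membered ring, and the methyl group stands on C9, the neighbour of C1. In the alkene `N#C[CH:2]=[CH2:6]` the cyano group stands on C2, while C6 is a plain methylene end. Which bonds must change? C1-C2 forms and C5-C6 forms. C9-C7 rises to a double bond. C1-C9 drops to a single bond, C7-C5 drops to a single bond, and C2-C6 drops to a single bond. At the endo transition state the reacting atoms form a ring of six atoms, and the product is `CC1=C[C@@H]2C[C@H](C#N)[C@H]1C2`.

What would you say about the energies with the structures alone? The forecaster reasoned that a diene locked into its ring would pay no price for reaching the reactive shape. It thought that the methyl group and the cyano group would each trim the barrier a little. The forecaster argued that two new sigma bonds would replace two pi bonds, so it expected the step to release energy.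

Now you need a convention: energies are given in electronic energy at ωB97M-V/def2-TZVP//B3LYP-D3(BJ)/def2-SVP in the gas phase, unless something else is named, and a barrier is counted from the separated molecules. For the climb to the saddle point, the calculation finds a barrier of 13.5 kcal/mol in electronic energy above the separated molecules at ωB97M-V/def2-TZVP//B3LYP-D3(BJ)/def2-SVP in the gas phase. The blind forecast of 15.0 kcal/mol for the barrier in electronic energy above the separated molecules at ωB97M-V/def2-TZVP//B3LYP-D3(BJ)/def2-SVP in the gas phase was 1.5 kcal/mol too high, which counts as a hit. On the other side of the saddle point lies a reaction energy of -33.1 kcal/mol in electronic energy between the separate, relaxed molecules of the two sides at ωB97M-V/def2-TZVP//B3LYP-D3(BJ)/def2-SVP in the gas phase. As to this second quantity, the blind forecast of -30.0 kcal/mol for the reaction energy in electronic energy between the separate, relaxed molecules of the two sides at ωB97M-V/def2-TZVP//B3LYP-D3(BJ)/def2-SVP in the gas phase was 3.1 kcal/mol too high.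

Is that the only number you may call the barrier? Change the kind of energy and see. With the vibrations at rest counted in, you get a barrier of 15.6 kcal/mol in electronic energy with zero-point energy above the separated molecules at ωB97M-V/def2-TZVP//B3LYP-D3(BJ)/def2-SVP in the gas phase. The next kind is a barrier of 14.7 kcal/mol in enthalpy above the separated molecules at ωB97M-V/def2-TZVP//B3LYP-D3(BJ)/def2-SVP in the gas phase. The free energy of activation is the difference in free energy between the transition state and the chosen starting point, at a stated temperature and standard state. Here it comes out as a barrier of 28.4 kcal/mol in free energy (harmonic, 1 atm) above the separated molecules at ωB97M-V/def2-TZVP//B3LYP-D3(BJ)/def2-SVP in the gas phase. Treat the low modes differently and the same saddle point has a barrier of 28.6 kcal/mol in free energy (low modes after Grimme, 1 atm) above the separated molecules at ωB97M-V/def2-TZVP//B3LYP-D3(BJ)/def2-SVP in the gas phase. Change the standard state of the harmonic value and you read a barrier of 26.5 kcal/mol in free energy (harmonic, 1 M) above the separated molecules at ωB97M-V/def2-TZVP//B3LYP-D3(BJ)/def2-SVP in the gas phase.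

From where do you count? There is a second place to start. For the same saddle point the computed value is then a barrier of 18.0 kcal/mol in electronic energy above the complex of the two partners at ωB97M-V/def2-TZVP//B3LYP-D3(BJ)/def2-SVP in the gas phase. At the level of the geometries, counted from the complex of the two partners the barrier in electronic energy at B3LYP-D3(BJ)/def2-SVP in the gas phase is 6.3 kcal/mol higher than counted from the separated molecules. One caution: in a basis of this size each partner borrows the other's basis functions once the two are close, which lowers the complex and the transition state by a few kcal/mol against the separated molecules (basis-set superposition).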